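The bonds to be made and broken can be read from the drawn reaction: `C/[N+:7]([CH2-:8])=[CH:5]/[C:4](C)=O.C[CH:2]=[CH2:1]>>C[N:7]1[CH2:8][C@@H:2](C)[CH2:1][C@@H:5]1[C:4](C)=O`. As drawn, from left to right, this step is a 1,3-dipolar cycloaddition of an azomethine ylide to an alkene. Two bonds have to be made, C5-C1 and C8-C2, and no bond has to be broken outright. C1-C2 and C5-N7 drop to single bonds in the same step. The ylide is a chain of three atoms, C5, N7 and C8, with a formal positive charge on N7 and a formal negative charge on C8. N7 also carries a methyl group and is double-bonded to C5. C8 is a methylene end with two hydrogens. C5 carries one hydrogen and an acetyl group, joined through its carbonyl carbon C4. The other molecule is propene: C1 is its terminal methylene carbon, and C2 carries one hydrogen and a methyl group. C5-C1 joins the acetyl-bearing carbon to that terminal carbon, and C8-C2 joins the methylene end to the methyl-bearing carbon. The product is a pyrrolidine, a five-membered ring of N7, C8, C2, C1 and C5, with no formal charges. C2 and C5 are stereocentres there, each drawn with a defined configuration. The structures are the gas-phase ones throughout, and a solvent model is laid on them in single-point calculations; all barriers rest on electronic energies from B3LYP-D3(BJ)/def2-SVP; as its zero a barrier has the separated molecules. For this step the calculation gives a barrier of 3.5 kcal/mol in the gas phase and of 5.9 kcal/mol in a conductor-like polarizable continuum model of acetonitrile: a change of +2.4 kcal/mol. Among the steps counted for the class, 112 in all, the median shift of the barrier is +2.4 kcal/mol; eight of ten lie between +1.7 kcal/mol and +3.5 kcal/mol; this step belongs to those counted and lies within that span. As for a further step of this class, the barrier in the gas phase plus 2.4 kcal/mol serves as the estimate of the one in the conductor-like model of acetonitrile; the margin on that is 1.1 kcal/mol, the farthest that the span runs from its median; the margin is on the shift alone, not on how true the continuum model is. For the step at hand, 3.5 kcal/mol plus 2.4 kcal/mol gives 5.9 kcal/mol, the very value computed in the conductor-like model of acetonitrile, to the tenth; had nothing been added, 2.4 kcal/mol would lie between the two. The path computed for this step runs through the endo saddle point, though the exo one is lower in energy.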